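The forecaster had the two drawn molecules, the product, the list of bonds that change, and the endo shape of the transition state. It had no energy, no length and no bond order from any calculation.

What do the structures themselves say? Partner A is `[CH2:9]=[N+:2](C)[N-:5]C(C)=O`, which bears N2, N5 and C9, and partner B is `[CH2:7]=[CH:3][N+](=O)[O-]`, which bears C3 and C7. In partner A a negatively charged N5, bearing an acetyl group, is joined to a positively charged N2, and N2 is drawn with a double bond to the methylene carbon C9. In partner B the carbon C3 bears the nitro group and is drawn with a double bond to the methylene carbon C7. In the product `CC(=O)[N:5]1[C@H:3]([N+](=O)[O-])[CH2:7][CH2:9][N:2]1C` a five-membered ring has closed. C9-C7 forms and N5-C3 forms. C9-N2 drops to a single bond, and C7-C3 drops to a single bond.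

Which of the two new bonds would be the shorter one at the saddle point? The forecaster mistook C9 for the most nucleophilic site of partner A, reasoning that the acetyl group should make N5 keep its lone pair more tightly, but in an azomethine imine the nucleophilic end is the terminal nitrogen, here N5. It thought that the nitro group would leave C7 as the electrophilic end of partner B. From this pairing it expected C9-C7 to be the shorter contact at the transition state and N5-C3 to be distinctly longer.

How high a climb, and where along the path? The forecaster assumed a small energy gap between the filled orbital of partner A and the empty orbital of partner B. It therefore expected a low barrier from the complex of the two partners. It also expected a transition state that comes early, with both new bonds still long.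

Now the geometry of the optimised saddle point, beginning with the carbon-carbon contact. It has C9-C7 measuring 2.08 Å at the transition state. On this distance, the forecast of 2.15 Å for C9-C7 is 0.07 Å longer than the calculated value and counts as a hit.

The nitrogen-carbon contact comes next. The same structure shows N5-C3 measuring 2.49 Å. The forecast of 2.55 Å for N5-C3 is 0.06 Å longer than the calculated value and counts as a hit.

How far has each bond come by that point? A convention is needed for this: charges are IAO charges and bond orders are Wiberg bond orders in the IAO basis, at B3LYP-D3(BJ)/def2-SVP. By that count, C9-C7 has made 43% of its change in bond order at the transition state, and N5-C3 has made 15% of its change in bond order. For the pair as a whole, on average the two forming bonds stand at 29% of their change in bond order. As to the place of the saddle point on the path, the blind forecast that the transition state would be early holds: this is an early transition state.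

What remains is the height of the climb. The convention for energies comes in here: unless something else is named, an energy here is an electronic energy at M06-2X/def2-TZVP on geometries from B3LYP-D3(BJ)/def2-SVP in the gas phase, and a barrier is counted from the complex of the two partners. Two other functionals are tried on the same geometries. One result is a 7.4 kcal/mol barrier in electronic energy above the complex of the two partners at B3LYP-D3(BJ)/def2-SVP in the gas phase. Another is an 11.6 kcal/mol barrier in electronic energy above the complex of the two partners at ωB97X-D/def2-TZVP//B3LYP-D3(BJ)/def2-SVP in the gas phase. The third calculation yields an 11.4 kcal/mol barrier in electronic energy above the complex of the two partners at M06-2X/def2-TZVP//B3LYP-D3(BJ)/def2-SVP in the gas phase. Against that number, the blind forecast of 9.0 kcal/mol for the barrier in electronic energy above the complex of the two partners at M06-2X/def2-TZVP//B3LYP-D3(BJ)/def2-SVP in the gas phase lies 2.4 kcal/mol under the calculated value.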